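How far have the two new bonds come at the saddle point when a carboxylic acid carbonyl and a diamino alkene close a four-membered ring, and how high is the price?

Let us put the structures up. On one side we have acetic acid, `C[C:3](O)=[O:6]`, and we care about its carbonyl group, C3 and O6. C3 also carries a methyl group and a hydroxyl group. On the other side we have `N[C:9](N)=[CH2:4]`, an alkene whose C9 bears two amino groups and whose C4 is a plain methylene end. The product is `C[C@@:3]1(O)[O:6][CH2:4][C:9]1(N)N`, a ring of four atoms with one oxygen in it.

Now we count the bonds. C3-C9 forms, and O6-C4 forms. C9-C4 drops to a single bond, and C3-O6 drops to a single bond. Four reacting atoms, four bonds that change, and the reacting atoms make a ring of four at the transition state. So the questions for the board are these. What do the two gaps look like at the saddle point? How much of each new bond is there? Does the saddle point look like the reactants or like the product?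

We take the geometry as our opening item. The calculation gives lengths of 2.04 Å for C3-C9 and 1.97 Å for O6-C4 at the transition state.

Distances alone do not tell us how much bonding is present, so we turn to bond orders, and we note that the bond orders are of Wiberg's kind, in the IAO basis and the charges are IAO charges, at B3LYP-D3(BJ)/def2-SVP on the data set's geometries. For the two new bonds, the bond order of C3-C9 at the transition state, 0.37, and that of O6-C4, 0.35, are about the same. The two old double bonds come next on the board: the calculation gives a bond order of 1.24 for C9-C4 at the transition state and a bond order of 1.19 for C3-O6. On how much of the change has been made: the two forming bonds have made 39% of their change in bond order on average. On where that places the saddle point, this is an early transition state.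

Is the carbonyl still polarised there? The calculation gives 0.54 e on C3 at the transition state and -0.60 e on O6.

Now we can ask about energy, and here what follows is electronic energy at B3LYP-D3/TZVP in the gas phase wherever nothing else is named, with each barrier counted from the separate reactants, each as the data set optimised it on its own. The energies are the RGD1 data set's own, at B3LYP-D3/TZVP; the set assigned the saddle point to this reaction with a trained classifier and reports no path followed from it at a DFT level; bond orders and charges are ours, at B3LYP-D3(BJ)/def2-SVP on the data set's geometries. For the climb the calculation gives a 70.2 kcal/mol barrier in electronic energy at B3LYP-D3/TZVP in the gas phase (above the separate reactants, each as the data set optimised it on its own). How do the two sides compare? The calculation gives a reaction energy of 16.5 kcal/mol in electronic energy at B3LYP-D3/TZVP in the gas phase (between the molecules of the two sides, each as the data set optimised it on its own). And for opening the ring again, the calculation gives a reverse barrier of 53.7 kcal/mol in electronic energy at B3LYP-D3/TZVP in the gas phase (above the product as the data set optimised it on its own).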